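Read the drawing before anything else: `CC(C)[N:4]=[N+:6]=[N-:1].Fc1cc(F)cc(C[C:3]#[CH:2])c1>>CC(C)[n:4]1[n:6][n:1][c:3](Cc2cc(F)cc(F)c2)[cH:2]1`. N4 carries the isopropyl group, N6 is the middle nitrogen, and N1 is the end nitrogen with no substituent. On the other partner, C2 is the end of the triple bond and carries a hydrogen. C3 carries a methylene group, and that methylene joins a benzene ring with two fluorine atoms. Two bonds form, N4-C2 and N1-C3, so the nitrogen with the isopropyl group meets the carbon with the hydrogen. The product as drawn holds a five-membered ring of three nitrogens and two carbons. As drawn, from left to right, this step is a 1,3-dipolar cycloaddition of an azide to an alkyne.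

What has to be known that the drawing cannot tell? How high is the saddle point, what separates the two sides in energy, and how much of each number belongs to the level that computes it? The level is B3LYP-D3(BJ)/def2-SVP in the gas phase, the energies are given in electronic energy and a barrier is counted from the separated molecules, unless something else is named. The saddle point and the minima on both sides were optimised at B3LYP-D3(BJ)/def2-SVP, and every other level here is a single point on those structures. The calculation has a barrier of 14.0 kcal/mol above the separated molecules, in electronic energy at B3LYP-D3(BJ)/def2-SVP in the gas phase. For the two sides of the step there is a reaction energy that comes to -76.1 kcal/mol between the separate, relaxed molecules of the two sides, in electronic energy at B3LYP-D3(BJ)/def2-SVP in the gas phase.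

Is that barrier a property of the saddle point alone, or does it carry the mark of one level? A sceptic asks for a second level, and the obvious candidate keeps the basis set and swaps the functional: ωB97X-D/def2-SVP. That single point yields a barrier of 17.9 kcal/mol above the separated molecules, in electronic energy at ωB97X-D/def2-SVP//B3LYP-D3(BJ)/def2-SVP in the gas phase, and beside it stands a reaction energy that comes to -83.2 kcal/mol between the separate, relaxed molecules of the two sides, in electronic energy at ωB97X-D/def2-SVP//B3LYP-D3(BJ)/def2-SVP in the gas phase. How large is the shift against the level of the geometry? From B3LYP-D3(BJ)/def2-SVP to ωB97X-D/def2-SVP//B3LYP-D3(BJ)/def2-SVP the barrier, counted from the separated molecules, rises by 3.9 kcal/mol; both barriers are in electronic energy in the gas phase.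

One level is a thin test, so what of a third, with another functional and another basis set as well: M06-2X/6-311+G(d,p)? This single point yields a barrier of 20.0 kcal/mol above the separated molecules, in electronic energy at M06-2X/6-311+G(d,p)//B3LYP-D3(BJ)/def2-SVP in the gas phase, together with a reaction energy that comes to -75.0 kcal/mol between the separate, relaxed molecules of the two sides, in electronic energy at M06-2X/6-311+G(d,p)//B3LYP-D3(BJ)/def2-SVP in the gas phase. And the shift this time? From B3LYP-D3(BJ)/def2-SVP to M06-2X/6-311+G(d,p)//B3LYP-D3(BJ)/def2-SVP the barrier, counted from the separated molecules, rises by 6.0 kcal/mol; both barriers are in electronic energy in the gas phase.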